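Take the drawing, `CC[C@H]1[C@H](C=O)[C@H:1]2[CH:2]=[CH:6][C@@H:8]1[C:5](=O)[O:7]2>>O=[C:5]=[O:7].CC[C@H]1[C@H](C=O)[CH:1]=[CH:2][CH:6]=[CH:8]1`, and look at what sits on and beside the labelled atoms. C1 and C8 each carry one hydrogen, and they are the two bridgeheads. O7 is bonded to C1, the carbonyl carbon C5 is bonded to C8, and O7 and C5 are joined to each other, and these two atoms bridge the six-membered carbon ring. Next to C1 stands the ring carbon with the formyl group; next to C8 stands the ring carbon with the ethyl group. C2 and C6 are the alkene carbons between the bridgeheads.

As drawn, from left to right, this step is a retro-Diels-Alder loss of carbon dioxide from the bicyclic adduct of a 2-pyrone and an alkene.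

The two bonds that tie the bridge to the ring, C8-C5 and C1-O7, break. O7-C5 rises to a double bond. C2-C1 rises to a double bond. C8-C6 rises to a double bond. C6-C2 drops to a single bond. The bridge leaves as `O=C=O`, and the ring stays behind as `CC[C@@H]1C=CC=C[C@H]1C=O`, with the formyl and ethyl groups still on their carbons.

The saddle point and the minima on both sides were optimised at B3LYP-D3(BJ)/def2-SVP; every other level here is a single point on those geometries. What does it cost to reach the saddle point at the geometry's own level, and what sign does the reaction energy take? What do the other levels give for these two quantities, and how far do their barriers sit from the first one?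

Unless something else is named, an energy here is an electronic energy at B3LYP-D3(BJ)/def2-SVP in the gas phase and a barrier is counted from the reactant at its lowest located minimum. The step has a barrier that comes to 31.6 kcal/mol in electronic energy above the reactant at its lowest located minimum at B3LYP-D3(BJ)/def2-SVP in the gas phase. Between its two sides stands a reaction energy of -3.2 kcal/mol in electronic energy between the separate, relaxed molecules of the two sides at B3LYP-D3(BJ)/def2-SVP in the gas phase.

Two of the single points stay in the family of the geometry's own level. One of them brings a barrier that comes to 31.4 kcal/mol in electronic energy above the reactant at its lowest located minimum at B3LYP/6-31G(d)//B3LYP-D3(BJ)/def2-SVP in the gas phase. For the two sides it gives a reaction energy of -7.2 kcal/mol in electronic energy between the separate, relaxed molecules of the two sides at B3LYP/6-31G(d)//B3LYP-D3(BJ)/def2-SVP in the gas phase. With B3LYP-D3(BJ)/def2-SVP as the reference, B3LYP/6-31G(d)//B3LYP-D3(BJ)/def2-SVP moves the barrier, counted from the reactant at its lowest located minimum, by no more than 0.2 kcal/mol, in electronic energy in the gas phase: the two values count as about the same.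

The other member of that family brings a barrier that comes to 29.2 kcal/mol in electronic energy above the reactant at its lowest located minimum at B3LYP-D3(BJ)/def2-TZVP//B3LYP-D3(BJ)/def2-SVP in the gas phase. Its figure for the two sides is a reaction energy of -9.7 kcal/mol in electronic energy between the separate, relaxed molecules of the two sides at B3LYP-D3(BJ)/def2-TZVP//B3LYP-D3(BJ)/def2-SVP in the gas phase. With B3LYP-D3(BJ)/def2-SVP as the reference, B3LYP-D3(BJ)/def2-TZVP//B3LYP-D3(BJ)/def2-SVP gives a barrier, counted from the reactant at its lowest located minimum, that is 2.4 kcal/mol lower, in electronic energy in the gas phase.

Now a different family: two levels that share one functional's name and carry two basis sets. The first of the pair brings a barrier that comes to 40.9 kcal/mol in electronic energy above the reactant at its lowest located minimum at M06-2X/6-31G(d)//B3LYP-D3(BJ)/def2-SVP in the gas phase. For the two sides it gives a reaction energy of 3.2 kcal/mol in electronic energy between the separate, relaxed molecules of the two sides at M06-2X/6-31G(d)//B3LYP-D3(BJ)/def2-SVP in the gas phase. With B3LYP-D3(BJ)/def2-SVP as the reference, M06-2X/6-31G(d)//B3LYP-D3(BJ)/def2-SVP gives a barrier, counted from the reactant at its lowest located minimum, that is 9.3 kcal/mol higher, in electronic energy in the gas phase.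

The second of the pair brings a barrier that comes to 38.7 kcal/mol in electronic energy above the reactant at its lowest located minimum at M06-2X/6-311+G(d,p)//B3LYP-D3(BJ)/def2-SVP in the gas phase. Its figure for the two sides is a reaction energy of -2.4 kcal/mol in electronic energy between the separate, relaxed molecules of the two sides at M06-2X/6-311+G(d,p)//B3LYP-D3(BJ)/def2-SVP in the gas phase. With B3LYP-D3(BJ)/def2-SVP as the reference, M06-2X/6-311+G(d,p)//B3LYP-D3(BJ)/def2-SVP gives a barrier, counted from the reactant at its lowest located minimum, that is 7.1 kcal/mol higher, in electronic energy in the gas phase.

One level remains, and it brings a barrier that comes to 39.0 kcal/mol in electronic energy above the reactant at its lowest located minimum at ωB97X-D/def2-SVP//B3LYP-D3(BJ)/def2-SVP in the gas phase. For the two sides it gives a reaction energy of 0.1 kcal/mol in electronic energy between the separate, relaxed molecules of the two sides at ωB97X-D/def2-SVP//B3LYP-D3(BJ)/def2-SVP in the gas phase. With B3LYP-D3(BJ)/def2-SVP as the reference, ωB97X-D/def2-SVP//B3LYP-D3(BJ)/def2-SVP gives a barrier, counted from the reactant at its lowest located minimum, that is 7.4 kcal/mol higher, in electronic energy in the gas phase.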